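`[H]/N=[C:2](/N)[CH3:9].C[N:3](C)[OH:7]`

On C2 of the first molecule sit three groups: the methyl carbon C9, an amino group and an imine nitrogen. On N3 of the second molecule sit two methyl groups and O7, and O7 carries H7. The reaction as drawn is `[H]/N=[C:2](/N)[CH3:9].C[N:3](C)[OH:7]>>[H]/N=[C:2](/N)[N+:3](C)(C)[O-:7].[CH4:9]`.

What changes between the two sides? Two bonds form and two break: N3-C2 forms, H7-C9 forms, C9-C2 breaks and O7-H7 breaks. On the product side N3 carries a formal positive charge and O7 a formal negative charge, while C9 has gone off with the former H7 as methane.

Where was the saddle point for all this found? It was optimised at B3LYP-D3(BJ)/def2-SVP, as were the minima on both sides, and every other level here is a single point on those geometries. How high is the barrier at the geometry's own level, and what do the other levels give?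

Unless something else is named, an energy here is an electronic energy at B3LYP-D3(BJ)/def2-SVP in the gas phase, and a barrier is counted from the separated molecules. For this exchange of partners on C2, the calculation gives a barrier in electronic energy above the separated molecules at B3LYP-D3(BJ)/def2-SVP in the gas phase that comes to 58.1 kcal/mol. The step also has a reaction energy in electronic energy between the separate, relaxed molecules of the two sides at B3LYP-D3(BJ)/def2-SVP in the gas phase that comes to 11.8 kcal/mol.

What remains once the dispersion term is taken away? The computed step has a barrier in electronic energy above the separated molecules at B3LYP/def2-SVP//B3LYP-D3(BJ)/def2-SVP in the gas phase that comes to 66.7 kcal/mol. Beside it stands a reaction energy in electronic energy between the separate, relaxed molecules of the two sides at B3LYP/def2-SVP//B3LYP-D3(BJ)/def2-SVP in the gas phase that comes to 15.1 kcal/mol. The dispersion term has a number of its own: at B3LYP-D3(BJ)/def2-SVP, in electronic energy, the D3(BJ) dispersion term lowers the barrier, counted from the separated molecules, by 8.6 kcal/mol.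

What does the last level give, with another functional and another basis set in one move? The calculation finds a barrier in electronic energy above the separated molecules at ωB97M-V/def2-TZVP//B3LYP-D3(BJ)/def2-SVP in the gas phase that comes to 64.9 kcal/mol. For the two sides it has a reaction energy in electronic energy between the separate, relaxed molecules of the two sides at ωB97M-V/def2-TZVP//B3LYP-D3(BJ)/def2-SVP in the gas phase that comes to 14.2 kcal/mol. Set against the geometry's own level, going from B3LYP-D3(BJ)/def2-SVP to ωB97M-V/def2-TZVP//B3LYP-D3(BJ)/def2-SVP, in electronic energy in the gas phase, raises the barrier, counted from the separated molecules, by 6.8 kcal/mol.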